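In `O=[C:5]=[C:1](Cl)Cl`, C1 carries two chlorine atoms and C5 is the carbon that holds the oxygen. In `CC(=O)[C:8]#[C:3]C(F)(F)F`, the triple bond C8-C3 has an acetyl group on C8 and a trifluoromethyl group on C3. The two molecules combine to `CC(=O)[C:8]1=[C:3](C(F)(F)F)[C:1](Cl)(Cl)[C:5]1=O`.

The step drawn here, read from left to right, is a [2+2] cycloaddition of a ketene with an alkyne to a cyclobutenone.

The structures name the changes. C1-C3 forms, and C5-C8 is a new bond as well. C1-C5 drops to a single bond. C8-C3 is drawn triple on the left and double on the right. The product ring holds four carbon atoms. The acetyl group stays on C8, the trifluoromethyl group stays on C3, and both chlorine atoms stay on C1.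

How high is the climb to the saddle point of this step? To which kind of energy does a quoted barrier belong, and from which starting point is it counted?

A number needs a convention: the level is ωB97M-V/def2-TZVP//B3LYP-D3(BJ)/def2-SVP in the gas phase, the energies are given in electronic energy and a barrier is counted from the separated molecules, unless something else is named. The calculation arrives at a barrier that comes to 22.9 kcal/mol above the separated molecules, in electronic energy at ωB97M-V/def2-TZVP//B3LYP-D3(BJ)/def2-SVP in the gas phase.

What happens once the vibrations enter? Next to the bare value stands a barrier that comes to 22.9 kcal/mol above the separated molecules, in electronic energy with zero-point energy at ωB97M-V/def2-TZVP//B3LYP-D3(BJ)/def2-SVP in the gas phase. The step to the enthalpy brings a barrier that comes to 22.7 kcal/mol above the separated molecules, in enthalpy at ωB97M-V/def2-TZVP//B3LYP-D3(BJ)/def2-SVP in the gas phase.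

The quantity that enters the rate constant of a step is the difference, at fixed temperature and pressure, in the energy available for work between the transition state and the starting point of the count.

What does that quantity come to here? The harmonic treatment brings a barrier that comes to 35.8 kcal/mol above the separated molecules, in free energy (harmonic, 1 atm) at ωB97M-V/def2-TZVP//B3LYP-D3(BJ)/def2-SVP in the gas phase. Treating the low modes after Grimme gives a barrier that comes to 36.9 kcal/mol above the separated molecules, in free energy (low modes after Grimme, 1 atm) at ωB97M-V/def2-TZVP//B3LYP-D3(BJ)/def2-SVP in the gas phase. With the standard state changed, the two treatments give a barrier that comes to 33.9 kcal/mol above the separated molecules, in free energy (harmonic, 1 M) at ωB97M-V/def2-TZVP//B3LYP-D3(BJ)/def2-SVP in the gas phase and a barrier that comes to 35.0 kcal/mol above the separated molecules, in free energy (low modes after Grimme, 1 M) at ωB97M-V/def2-TZVP//B3LYP-D3(BJ)/def2-SVP in the gas phase.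

From where else can the count begin? Two partners can also start from the complex that they form. The calculation places the saddle point at a barrier that comes to 27.1 kcal/mol above the complex of the two partners, in electronic energy at ωB97M-V/def2-TZVP//B3LYP-D3(BJ)/def2-SVP in the gas phase. The free-energy figure from that zero is a barrier that comes to 28.6 kcal/mol above the complex of the two partners, in free energy (low modes after Grimme, 1 atm) at ωB97M-V/def2-TZVP//B3LYP-D3(BJ)/def2-SVP in the gas phase.

How far apart do the two zeros lie? Counted from the complex of the two partners the barrier in electronic energy at B3LYP-D3(BJ)/def2-SVP in the gas phase is 6.4 kcal/mol higher than counted from the separated molecules. One caution: in a basis of this size each partner borrows the other's basis functions once the two are close, which lowers the complex and the transition state by a few kcal/mol against the separated molecules (basis-set superposition).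

Where does the step lead? The path shows a -51.6 kcal/mol reaction energy between the minima at the two ends of the path, in electronic energy at B3LYP-D3(BJ)/def2-SVP in the gas phase. The step ends with a -51.4 kcal/mol reaction energy between the minima at the two ends of the path, in electronic energy at ωB97M-V/def2-TZVP//B3LYP-D3(BJ)/def2-SVP in the gas phase.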